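`CC(=O)c1ccc(/[CH:5]=[CH:2]/[CH2:4][S@:1](C)=[O:6])cc1>>CC(=O)c1ccc([C@@H:5]([CH:2]=[CH2:4])[O:6][S:1]C)cc1`

`C[S@:1](=[O:6])[CH2:4]/[CH:2]=[CH:5]/C1CC1>>C[S:1][O:6][C@@H:5](C1CC1)[CH:2]=[CH2:4]`

Taken from left to right as drawn, each of the two reactions is a [2,3]-sigmatropic rearrangement of an allylic sulfoxide or selenoxide (the Mislow-Evans type).

Both reactions share one labelled skeleton: the chain S1, C4, C2, C5, with a methyl group on S1. On the left-hand side of each, S1 is a sulfoxide sulfur, bonded to that methyl group, to C4 and, by a double bond, to O6; C4 is a methylene carbon, and C2 and C5 are joined by a trans double bond. On the right-hand side of each, C4 is a methylene end, double-bonded to C2, and C2 is singly bonded to C5. C5 there carries O6, and O6 is joined by a single bond to S1. The new bond on the right-hand side is C5-O6; C4-S1 is gone. C2-C4 rises to a double bond, C5-C2 drops to a single bond and S1-O6 drops to a single bond. The left-hand side has its stereocentre at S1, the right-hand side at C5. One group separates the two reactions: the 4-acetylphenyl member has a 4-acetylphenyl group where the cyclopropyl member has a cyclopropyl group. On both sides that group sits directly on C5, an atom whose bonds change: on the left on an alkene carbon, on the right on the carbon that bears O6. In the 4-acetylphenyl member, the acetyl unit lies further off, at the ring position opposite the attachment to C5.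

Two reaction energies within 1.0 kcal/mol of each other are too close to call; otherwise the more negative one is named as the lower; structures are not part of the comparison: reactants and products are those optimised at B3LYP-D3(BJ)/def2-SVP for both levels; neither the kind of energy nor the medium changes: each number is an electronic reaction energy in the gas phase; right-hand side less left-hand side, taken between the reactant and the product, each at its lowest located minimum: that is either member's reaction energy.

The reaction energies at M06-2X/def2-TZVP are 2.7 kcal/mol (the 4-acetylphenyl member) and 1.0 kcal/mol (the cyclopropyl member); the difference comes to 1.7 kcal/mol, and the lower value belongs to the cyclopropyl member.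

At ωB97M-V/def2-TZVP the 4-acetylphenyl member shows a reaction energy of 3.5 kcal/mol, the cyclopropyl member one of 2.1 kcal/mol; the two differ by 1.4 kcal/mol, with the cyclopropyl member the lower.

On paper, the cyclopropyl member's reaction forwards and the 4-acetylphenyl member's backwards add up to an exchange, whose energy is the cyclopropyl member's reaction energy less the 4-acetylphenyl member's.

The 4-acetylphenyl member's reaction energy shifts by +0.8 kcal/mol between M06-2X/def2-TZVP and ωB97M-V/def2-TZVP; the cyclopropyl member's shifts by +1.1 kcal/mol; that takes the difference from -1.7 kcal/mol to -1.4 kcal/mol: a change of 0.3 kcal/mol.

In this class, where 155 pairs of 130 reactions are counted, one reaction energy shifts by 1.7 kcal/mol and a pair's difference by 0.3 kcal/mol (median sizes); in eight pairs out of ten the difference changes by 0.5 kcal/mol at most; a lower member can be named at M06-2X/def2-TZVP in 96 pairs: at ωB97M-V/def2-TZVP the same member is lower in 83, the other in none, and the call is too close in 13; the pairs counted for the class include this pair.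

In the case of one more pair from this class, the difference at M06-2X/def2-TZVP is kept as the estimate at ωB97M-V/def2-TZVP, with 0.5 kcal/mol either way covering eight cases out of ten; the lower member stays the lower in 83 of 96 pairs that can be ranked; for a single reaction energy the median shift is 1.7 kcal/mol: at least twice a difference's 0.3 kcal/mol; whether either level is right in itself, these counts do not say.

This pair: a change of 0.3 kcal/mol in the difference, within the 0.5 kcal/mol that covers eight pairs in ten; at M06-2X/def2-TZVP as at ωB97M-V/def2-TZVP, the lower reaction energy belongs to the cyclopropyl member.

How often such an estimate holds was counted on some computed cases of the class; for further cases it may hold less often.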